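`[Ni:4]([Br:5])(<-[C:6]1N(C=CN1C(C)C)C(C)C)[CH2:1][CH2:3]c1c(NNC(=O)c2ccc(cc2)Br)c(ccc1)Cl`

Next to the metal lies the chain C1-C3: C1 is bonded to Ni4, and C3 carries H3 and a benzene ring. That ring bears a hydrazide arm on the carbon beside the point of attachment and a chlorine on the carbon after that, and the arm ends in a benzoyl group with a para bromine. The hydrazide arm and the isopropyl groups stay unlabelled throughout. The whole step reads: `[Ni:4]([Br:5])(<-[C:6]1N(C=CN1C(C)C)C(C)C)[CH2:1][CH2:3]c1c(NNC(=O)c2ccc(cc2)Br)c(ccc1)Cl>>[NiH:4]<-1(<-[CH2:1]=[CH:3]1c1cccc(c1NNC(=O)c1ccc(cc1)Br)Cl)([Br:5])<-[C:6]1N(C=CN1C(C)C)C(C)C`

The step is a beta-hydride elimination at nickel. At the start Ni4 carries a diisopropyl imidazolylidene carbene and bromide. The source of energies and geometries is a neural network potential named OrbMol v2. Some conventions help in reading the end of the drawing. Arrows in the drawing mark atoms through which ligands lend electrons to the metal, and neighbouring carbons with arrows are held side-on as one unit. Read this way, the end form carries Br5, C6 and the former H3 on Ni4, together with the chain C1-C3. In the drawing Ni4-H3 forms, and C3-H3 breaks; C3 joins Ni4 as part of the bound alkene.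

The drawing leaves several matters open. Does H3 touch the metal before the step begins? It is not drawn, but at the start H3 and C3 are already held by Ni4, an agostic contact. Which groups stand across Ni4 from one another, and was any other arrangement followed? On Ni4, C1 lies opposite C6 at the start and the former H3 opposite Br5 at the end; forms with the ligands rearranged were not computed. Which spin state carries the step? All three points were computed with paired spins, as a singlet.

What happens to the bonds of the moving hydrogen across the three points? Ni4-H3 is 1.63 Å in the reactant form, 1.43 Å at the saddle and 1.43 Å in the product form. C3-H3 is 1.21 Å in the reactant form. No length is given for C3-H3 in the transition state, where the method is less sure. How do the remaining bonds on Ni4 respond? In the reactant form Ni4-C3 comes to 2.10 Å. In the reactant form Ni4-C1 is 1.89 Å, at the transition state 2.00 Å. In the reactant form Ni4-C6 is 1.96 Å, at the transition state 1.91 Å, in the product form 1.87 Å. At the transition state Ni4-Br5 comes to 2.37 Å; it is 2.31 Å in the reactant form and 2.40 Å in the product form. What of the chain itself and the bromide? At the saddle point C1-C3 reads 1.40 Å; it is 1.48 Å in the reactant form and 1.36 Å in the product form. The angle C1-Ni4-Br5 reads 94° in the transition structure, against 98° in the reactant form and 90° in the product form.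

OrbMol v2 approximates ωB97M-V/def2-TZVPD; a small network taught at that level on similar steps corrected the electronic energies. What, then, does the step cost in energy? Gas-phase electronic energy is meant, measured from the first minimum. The path crosses a saddle point 3.8 kcal/mol above the start. One initial conformer lies behind the barrier. The second minimum sits 2.1 kcal/mol above the first. How far do these values carry? One barrier of the step, forward or back, is near the error of the method. Zero-point energy is not part of the electronic energies, and a hydrogen moves in this step.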